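In `[H]/N=[C:4](/[CH:2]=[C:6](C)C)[NH:8]N>>C[C:6](C)([CH:2]=[C:4]=N)[NH:8]N`, N8-C6 forms. N8-C4 breaks in the same step. Steps of two public data sets, computed anew, with the same pattern of forming, breaking and order-changing bonds between the same elements make up its class. The reactant is an open-chain molecule with a backbone of three carbons, C4, C2 and C6, and it carries no formal charge. C4 is the central carbon of an amidrazone unit: it has a double bond to an imine nitrogen, which bears one hydrogen, and a single bond to N8. N8 bears one hydrogen and an amino group, attached through a nitrogen-nitrogen bond. The third neighbour of C4 is C2, a vinylic carbon with one hydrogen. C2 is joined by a double bond to C6, and C6 carries two methyl groups. The unit made up of N8 and its amino group is intact on both sides of the reaction: it is bonded to C4 in the reactant and to C6 in the product. In the same step, C6-C2 drops to a single bond and C4-C2 rises to a double bond. No bond to hydrogen changes, and the two structures are isomers. At the saddle point, the reacting atoms N8, C4, C2 and C6 form a ring of four atoms. The product is a ketenimine: C4 now has two neighbours, C2 and the nitrogen, with a double bond to each, while C6 is a saturated carbon bearing N8, C2 and the two methyl groups. Gas phase, electronic energies, barriers from the minimum at the reactant end of the path; the geometries come from B3LYP-D3(BJ)/def2-SVP. This step's barrier is 62.5 kcal/mol at M06-2X/def2-TZVP and 60.8 kcal/mol at ωB97M-V/def2-TZVP: it moves by -1.7 kcal/mol. The class's own record, 181 steps computed alike: a median move of -1.5 kcal/mol, eight of ten from -2.2 kcal/mol to -0.9 kcal/mol: this step lies inside that span. A next step of this class computed alike: its barrier at M06-2X/def2-TZVP plus the class's median, give or take 0.7 kcal/mol, is what to expect at ωB97M-V/def2-TZVP: it held in eight of ten or more of these steps. For this step the sum is 61.0 kcal/mol and the barrier at ωB97M-V/def2-TZVP 60.8 kcal/mol: 0.2 kcal/mol apart, within the allowance; with nothing added the two barriers lie 1.7 kcal/mol apart; this step is itself among the 181 steps counted.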